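In the alkyne `[CH:1]#[C:3]C[Si](C)(C)C`, the terminal carbon C1 bears one hydrogen, and the inner carbon C3 bears a methylene group, which is bonded to a silicon atom carrying three methyl groups. The other reactant, nitrous oxide `[N-:2]=[N+:5]=[O:7]`, is a chain of three atoms with no substituents, drawn with a negative charge on the terminal N2, a positive charge on the central N5 and no charge on the terminal O7. The reaction as drawn is `[N-:2]=[N+:5]=[O:7].C[Si](C)(C)C[C:3]#[CH:1]>>C[Si](C)(C)C[c:3]1[o:7][n:5][n:2][cH:1]1`. As drawn, from left to right, this step is a 1,3-dipolar cycloaddition of nitrous oxide to an alkyne. The product `C[Si](C)(C)C[c:3]1[cH:1][n:2][n:5][o:7]1` is a neutral five-membered ring whose atoms run O7, N5, N2, C1, C3. Two bonds are new: O7-C3 joins the oxygen end of nitrous oxide to the carbon bearing the methylene group, and N2-C1 joins the nitrogen end to the carbon bearing hydrogen. The drawing shows no pair of bonded atoms coming apart. C3-C1, drawn triple in the alkyne, and O7-N5 and N5-N2, drawn double in nitrous oxide, are bonds of the ring on the product side. In the product, N2, N5 and O7 carry no substituent, and the formal charges of nitrous oxide are gone. All energies are electronic energies in the gas phase; a reaction energy is the difference between the separate, relaxed molecules of the two sides; the geometries come from B3LYP-D3(BJ)/def2-SVP and stay the same at both levels. At M06-2X/def2-TZVP this step's reaction energy is -43.3 kcal/mol; at ωB97M-V/def2-TZVP it is -46.9 kcal/mol; the shift is -3.6 kcal/mol. Over 119 counted steps of this class, the same change of level shifts the reaction energy by -3.3 kcal/mol in the median, by -3.9 kcal/mol to -3.0 kcal/mol in eight of ten; this step is among those counted and lies inside that span. Given a further step of the class, its reaction energy at M06-2X/def2-TZVP less 3.3 kcal/mol stands for the one at ωB97M-V/def2-TZVP, usually to within 0.6 kcal/mol, as far as that span reaches from the median; what the margin covers is the shift's spread among the counted steps, not the error of either level. This step by the rule: -43.3 kcal/mol less 3.3 kcal/mol comes to -46.6 kcal/mol, against -46.9 kcal/mol at ωB97M-V/def2-TZVP; the difference, 0.3 kcal/mol, is inside the margin; the rule aside, 3.6 kcal/mol separates the value at M06-2X/def2-TZVP from the value at ωB97M-V/def2-TZVP.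

How often such an estimate holds was counted on some computed cases of the class; for further cases it may hold less often.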